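Note to self, starting at the reactant end of the path, with every bond as drawn on the left: `[N-:8]=[N+:3]=[O:7].COc1cccc(C[C:1]#[CH:6])c1>>COc1cccc(C[c:1]2[o:7][n:3][n:8][cH:6]2)c1`. The left side has two molecules. One is a chain of three atoms, N8, N3 and O7, with N3 in the middle bearing the plus charge and N8 at its end bearing the minus charge; both links in the chain are drawn double. The other has a carbon-carbon triple bond, C1-C6, at the end of a side chain. C6 bears the hydrogen. C1 bears a methylene group, which is joined to a benzene ring with a methoxy group meta to it. As drawn, from left to right, this step is a 1,3-dipolar cycloaddition of nitrous oxide to an alkyne.

Now compare the two sides atom by atom. O7 is bonded only to N3 on the left, and to N3 and C1 on the right. N8 likewise goes from one neighbour, N3, to two, N3 and C6. So two bonds form, O7-C1 and N8-C6: the oxygen end of the chain meets the carbon with the side chain, and the nitrogen end meets the carbon with the hydrogen. The right side carries a five-membered ring. Walking round it from C1, I meet O7, N3, N8, C6 and then C1 again, with the methylene group on C1 and the hydrogen on C6. The benzene ring and its methoxy group are drawn alike on both sides. The drawing gives connectivity only; the height of the barrier and its place on the path are open.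

Conventions for these notes: unless something else is named, barriers are counted from the complex of the two partners and given in electronic energy, in the gas phase, at B3LYP-D3(BJ)/def2-SVP. Also, by bond order is meant the Wiberg bond order in the IAO basis, by charge the IAO charge.

The pairs to watch are O7 with C1 and N8 with C6: 2% of the way along the stretch of the path in which the bonds change, the electronic energy at B3LYP-D3(BJ)/def2-SVP in the gas phase lies 17.2 kcal/mol above the complex of the two partners; O7-C1 measures 2.44 Å (bond order 0.06), N8-C6 measures 2.37 Å (0.08).

Where does the transition state lie? The transition state comes at 32% of the stretch of the path in which the bonds change. And how high is it? The calculation gives a barrier of 26.5 kcal/mol at B3LYP-D3(BJ)/def2-SVP in the gas phase, in electronic energy, above the complex of the two partners. Right beside it stands a barrier of 30.8 kcal/mol at ωB97M-V/def2-TZVP//B3LYP-D3(BJ)/def2-SVP in the gas phase, in electronic energy, above the complex of the two partners. How far have the two forming bonds come there on average? Early or late is judged here by the bond orders: on average the two forming bonds have come 26% of their way at the transition state (early under 40%, late over 60%), which makes it early; the place on the way, in per cent of the stretch, is a second measure. Along the path the bonds change in one stage.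

Back to the same pairs, O7 with C1 and N8 with C6: 52% of the way along the stretch of the path in which the bonds change, the electronic energy at B3LYP-D3(BJ)/def2-SVP in the gas phase lies 19.0 kcal/mol above the complex of the two partners; O7-C1 measures 2.00 Å (bond order 0.49), N8-C6 measures 1.78 Å (0.71). From the point at 52% of that stretch the energy has 62.0 kcal/mol yet to fall to the minimum at the product end of the path. The step has a reaction energy of -43.0 kcal/mol at B3LYP-D3(BJ)/def2-SVP in the gas phase, in electronic energy, between the minima at the two ends of the path.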